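The bonds to be made and broken carry the atom labels of this reaction: `C1CO[B:7]([CH2:3][CH:2]=[CH2:5])O1.FC(F)C[CH:9]=[O:6]>>FC(F)C[C@@H:9]([CH2:5][CH:2]=[CH2:3])[O:6][B:7]1OCCO1`. The step drawn here, read from left to right, is an allylboration of an aldehyde. C5-C9 and B7-O6 form, and C3-B7 breaks.

The boron compound is `[CH2:5]=[CH:2][CH2:3][B:7]1OCCO1`. Its boron atom B7 stands in a five-membered ring with two oxygen atoms and two methylene carbons, and the two ring oxygens are joined to B7 directly. The third substituent on B7 is the allyl group, which runs from the methylene carbon C3, bonded to boron, through the methine carbon C2 to the terminal methylene carbon C5. The double bond of this group lies between C2 and C5.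

The partner is the aldehyde `[O:6]=[CH:9]CC(F)F`. Its carbonyl carbon C9 bears one hydrogen, a double bond to the oxygen O6, and a methylene group that carries a difluoromethyl group.

C5-C9 joins the terminal carbon of the allyl group, the end that bears no boron, to the carbonyl carbon. B7-O6 joins boron to the carbonyl oxygen. Three bonds change their order: C2-C3 rises to a double bond, C5-C2 drops to a single bond, and O6-C9 drops to a single bond. At the saddle point the reacting atoms B7, O6, C9, C5, C2 and C3 form a ring of six atoms, in a boat shape.

In the product `[CH2:3]=[CH:2][CH2:5][C@H:9](CC(F)F)[O:6][B:7]1OCCO1`, C9 is a stereocentre bearing hydrogen, O6, C5 and the methylene group of the aldehyde chain. The double bond now stands at the chain end, and B7, still in its five-membered ring, bears three oxygen atoms.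

Both barriers are electronic energies in the gas phase, counted from the separated molecules, on geometries from B3LYP-D3(BJ)/def2-SVP. At M06-2X/def2-TZVP this step's barrier is 9.9 kcal/mol, at ωB97M-V/def2-TZVP 11.8 kcal/mol: a move by +1.9 kcal/mol. The 56 steps of its class computed alike show +2.2 kcal/mol in the median for that change, eight of ten between +1.6 kcal/mol and +3.0 kcal/mol: this step lies inside that span. Add the class's median to a barrier at M06-2X/def2-TZVP: in eight of ten or more of these steps the sum lay within 0.8 kcal/mol of the barrier at ωB97M-V/def2-TZVP; on a next step of the class allow for as much. On this step itself 9.9 kcal/mol with the median added gives 12.1 kcal/mol, 0.3 kcal/mol from the 11.8 kcal/mol at ωB97M-V/def2-TZVP: within that allowance.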